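The question: which bonds have to be made and which broken in `[CH:8]#[N+:7][CH2-:2].O=C(C1CC1)[CH:3]=[CH2:5]>>O=C(C1CC1)[C@@H:3]1[CH2:2][N:7]=[CH:8][CH2:5]1`, and what do the two sides of this step hold?

The step drawn here, read from left to right, is a 1,3-dipolar cycloaddition of a nitrile ylide to an alkene.

C8-C5 and C2-C3 have to be made, and these are the two new bonds of the step. No atom leaves and no single bond breaks. What is lost lies in the multiple bonds: C5-C3 drops to a single bond, and the triple bond of the ylide is drawn as a double bond in the product.

The left side holds two molecules. The first is the nitrile ylide, in which C8 is the carbon with one hydrogen at the triple-bonded end, N7 bears the formal positive charge, and C2 is a methylene end with the formal negative charge. The second is cyclopropyl vinyl ketone, whose alkene carbons are C3 and C5. C5 is a bare methylene end, and C3 carries one hydrogen and the ketone group, which has the cyclopropyl ring on its carbonyl carbon.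

The right side holds one molecule, a five-membered cyclic imine bearing a cyclopropyl ketone group. Both formal charges are gone there. N7 is the neutral imine nitrogen and C8 the imine carbon. The ketone group stands on C3, a stereocentre in the product, drawn with one configuration.

Throughout this class two molecules become one; the two reaction energies told here are taken between the separate, relaxed molecules of the two sides, as the product side's energy less the reactant side's; the level is B3LYP-D3(BJ)/def2-SVP in the gas phase, for geometries and harmonic frequencies too; 298.15 K, every species an ideal gas at 1 atm. A correction of +18.0 kcal/mol leads from this step's reaction energy of -70.5 kcal/mol in electronic energy to -52.5 kcal/mol in free energy. By itself the entropy term is +13.2 kcal/mol: of two molecules' translation and rotation only one molecule's is left in the product; the rest of the correction, +4.8 kcal/mol, is zero-point energy and thermal enthalpy. Whatever the class, over 22,021 computed steps in which two molecules become one, the largest with 28 non-hydrogen atoms, the median correction is +18.1 kcal/mol, four in five from +16.1 kcal/mol to +19.7 kcal/mol; where no class is known, add 18.1 kcal/mol to the electronic reaction energy and keep a margin of 2.0 kcal/mol. That margin comes from the classes counted, most of them cycloadditions, and does not hold for every class: many steps that join two molecules add only about 15 kcal/mol. Within the class, over 262 counted steps, the correction has its median at +19.4 kcal/mol; +18.3 kcal/mol to +20.3 kcal/mol holds four of five; this step lies under that range. On a further step of the class the estimate of the reaction energy in free energy is its electronic reaction energy plus 19.4 kcal/mol, give or take 1.1 kcal/mol, as far as that range reaches from the median; the margins told here describe the correction's spread, not the reaction energy's accuracy. On this step, by the count of molecules alone, -70.5 kcal/mol plus 18.1 kcal/mol gives -52.4 kcal/mol, 0.1 kcal/mol from the computed -52.5 kcal/mol: inside the count's margin of 2.0 kcal/mol. With the class's median instead, -70.5 kcal/mol plus 19.4 kcal/mol makes -51.1 kcal/mol, 1.4 kcal/mol away from the computed -52.5 kcal/mol, outside the class's margin of 1.1 kcal/mol; on this step the rule by the count of molecules is the closer of the two.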